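Given `C#C[CH:2](C[C:7](O)=[O:8])[OH:4]>>C#C[C:2](C[CH:7](O)[OH:8])=[O:4]`, with C7-H2 and O8-H4 to be made and C2-H2 and O4-H4 to be broken, how high is the barrier of this step? A class here gathers steps in which the same bonds change; in this step a carbon-hydrogen bond forms, a hydrogen-oxygen bond forms, a carbon-hydrogen bond breaks, a hydrogen-oxygen bond breaks, a carbon-oxygen single bond becomes a double bond and a carbon-oxygen double bond becomes a single bond; its fellow members are steps that start from one molecule, from two public data sets, recomputed here. The class takes in which changing bonds share an atom and leaves out all else in a structure; in size the members go up to 10 non-hydrogen atoms.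

The reactant `C#C[CH:2]([OH:4])C[C:7](=[O:8])O` is a carboxylic acid on a chain of five carbons that also carries a secondary alcohol. C7 is the carboxyl carbon: it bears a hydroxyl group, the double bond to O8 and a methylene group. That methylene group joins C7 to C2. C2 is the alcohol carbon: it bears H2, the oxygen O4 with its hydrogen H4, the methylene group and an ethynyl group. Two hydrogens change partners in this step. At one end C2-H2 breaks and C7-H2 forms; at the other O4-H4 breaks and O8-H4 forms. C2-O4 rises to a double bond, and C7-O8 drops to a single bond. At the saddle point the reacting atoms C2, H2, C7, O8, H4 and O4 form a ring of six atoms. The product `C#C[C:2](=[O:4])C[CH:7](O)[OH:8]` is new in two places: C2 is now a ketone carbon, and C7 bears the former H2 and two hydroxyl groups, a geminal diol.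

One level throughout, B3LYP-D3(BJ)/def2-SVP, geometries and harmonic frequencies included; 298.15 K, an ideal gas at 1 atm; in this class one molecule passes through the saddle point; each barrier is taken from the minimum at the reactant end of the path. To the electronic barrier are added the changes in zero-point energy and thermal enthalpy and the entropy term, which is minus the temperature times the change in entropy. For this step the calculation gives 66.7 kcal/mol in electronic energy and 63.0 kcal/mol in free energy: its correction is -3.7 kcal/mol. Four in five of 76 counted steps of the class show a correction from -4.3 kcal/mol to -2.5 kcal/mol, median -3.2 kcal/mol; this step's correction lies inside that range. For a further step of the class: its electronic barrier less 3.2 kcal/mol, margin 1.1 kcal/mol: enough in at least four of five counted steps. Here: 63.5 kcal/mol with the median correction, 63.0 kcal/mol by the calculation: 0.5 kcal/mol apart, inside the margin.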